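`CC(=O)c1ccc(/[C:6](=[CH:4]/[CH:3]=[CH2:5])[CH:2]=[CH2:1])cc1>>CC(=O)c1ccc([C:6]2=[CH:2][CH2:1][CH2:5][CH:3]=[CH:4]2)cc1`

`Br/[C:6](=[CH:4]/[CH:3]=[CH2:5])[CH:2]=[CH2:1]>>Br[C:6]1=[CH:2][CH2:1][CH2:5][CH:3]=[CH:4]1`

The two reactions drawn here belong to one class: read from left to right, each is a 6 pi electrocyclic ring closure.

One thing differs between the two drawings: the group on C6. The 4-acetylphenyl member carries a benzene ring there, attached through one ring carbon, with an acetyl group at the para position of that ring. The bromo member carries a single bromine atom in that place. Apart from this group, the two starting molecules are identical. Each is an open chain of six carbons with three double bonds. Read along the chain, the atoms run C5, C3, C4, C6, C2, C1, with double bonds drawn at C5-C3, C4-C6 and C2-C1, and with a methylene end at C5 and at C1.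

In both reactions the two chain ends join: C1-C5 forms. It is the one new bond, and no bond breaks outright. C5-C3 drops to a single bond, C4-C6 drops to a single bond, and C2-C1 drops to a single bond. C3-C4 rises to a double bond, and C6-C2 rises to a double bond.

The changed group sits on C6, an inner atom of the chain and neither end of the new bond. C2 stands between C6 and C1, while C4 and C3 stand between C6 and C5. The group's own bond to C6 is untouched in the drawing.

Each product is a six-membered carbon ring with two double bonds. The 4-acetylphenyl member ends with the acetylphenyl group on C6 of that ring, and the bromo member ends with bromine on C6.

The barriers are given in electronic energy, all of them at B3LYP-D3(BJ)/def2-SVP; both media use one set of geometries, optimised in the gas phase; both members' barriers are counted from the reactant at its lowest located minimum; which barrier is the lower is said only for gaps over 1.0 kcal/mol.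

In the gas phase, the 4-acetylphenyl member has a barrier of 26.6 kcal/mol and the bromo member one of 27.7 kcal/mol; between the two lies a gap of 1.1 kcal/mol, the 4-acetylphenyl member being the lower.

For the 4-acetylphenyl member the barrier in a conductor-like polarizable continuum model of acetonitrile is 26.5 kcal/mol, for the bromo member it is 27.8 kcal/mol; the 4-acetylphenyl member's is the lower by 1.3 kcal/mol.

The change from the gas phase to the conductor-like model of acetonitrile moves the 4-acetylphenyl member's barrier by -0.1 kcal/mol and the bromo member's by +0.1 kcal/mol; the gap between the two, counted as the bromo member's barrier less the 4-acetylphenyl member's, changes from +1.1 kcal/mol to +1.3 kcal/mol, by 0.2 kcal/mol.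

Among 146 counted pairs that 97 reactions of the class form, the sizes of the moves have these medians: 0.2 kcal/mol for a barrier, 0.2 kcal/mol for a gap; for eight of ten gaps the move is 0.5 kcal/mol or less; 92 of the pairs have a gap that is called in the gas phase: in the conductor-like model of acetonitrile the order is kept in 81 of these, turned round in none and too close to call in 11; the class's count takes in this pair too.

Where a further pair of the class comes in, carry the gap over from the gas phase to the conductor-like model of acetonitrile unchanged and allow 0.5 kcal/mol, which covers eight cases of ten; a barrier by itself moves by 0.2 kcal/mol in the median, no further than a gap (0.2 kcal/mol); none of these numbers says how accurate the continuum model is.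

With 0.2 kcal/mol, the move of this pair's gap lies within the allowance of 0.5 kcal/mol; the 4-acetylphenyl member has the lower barrier in the gas phase and in the conductor-like model of acetonitrile alike: the order holds.

How often such an estimate holds was counted on some computed cases of the class; for further cases it may hold less often.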